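Note to self: one saddle point, several numbers that all get called the barrier.

Start with the drawing: `C[C:6]#[N+:8][N-:4][C:9](c1ccccc1F)=[O:1]>>C[c:6]1[n:8][n:4][c:9](-c2ccccc2F)[o:1]1`. C6 carries a methyl group and is triple-bonded to N8, which bears the formal plus charge. N8 is joined to N4, which bears the formal minus charge. N4 is joined to C9, and C9 carries a phenyl ring with a fluorine on the carbon beside the point of attachment. C9 also carries O1 through a double bond. So the two ends of this open chain are C6 and O1, and C6-O1 is the new bond. The product has a five-membered ring made of two carbons, two nitrogens and one oxygen, and its drawing shows no formal charges. The methyl group stays on C6 and the fluorinated ring stays on C9. In the drawn product, C9-O1 drops to a single bond, C6-N8 drops to a double bond and N4-C9 gains double-bond character.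

The step drawn here, read from left to right, is a ring closure of an N-acyl nitrile imine to a 1,3,4-oxadiazole.

What is open? How high is the climb to the saddle point? How far does that number move when the level of theory changes, and how far when the medium changes? Where does the step end?

For these notes, energies are given in electronic energy at ωB97M-V/def2-TZVP//B3LYP-D3(BJ)/def2-SVP in the gas phase, unless something else is named, and a barrier is counted from the minimum at the reactant end of the path. On that convention the calculation arrives at a barrier in electronic energy above the minimum at the reactant end of the path at ωB97M-V/def2-TZVP//B3LYP-D3(BJ)/def2-SVP in the gas phase that comes to 4.4 kcal/mol.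

Now the level of theory, with the structures left alone. The barrier in electronic energy above the minimum at the reactant end of the path in the gas phase, always with the saddle point and the minima on both sides as optimised at B3LYP-D3(BJ)/def2-SVP, comes to 6.3 kcal/mol at B3LYP-D3(BJ)/def2-SVP, 5.2 kcal/mol at B3LYP/6-31G(d), 5.7 kcal/mol at PBE0-D3(BJ)/def2-TZVP, 6.1 kcal/mol at ωB97X-D/def2-TZVP and 4.4 kcal/mol at ωB97M-V/def2-TZVP.

Next come the shifts, each one counted against the level that produced the geometries. In electronic energy in the gas phase, the change from B3LYP-D3(BJ)/def2-SVP to B3LYP/6-31G(d)//B3LYP-D3(BJ)/def2-SVP lowers the barrier, counted from the minimum at the reactant end of the path, by 1.1 kcal/mol. Then, in electronic energy in the gas phase, the change from B3LYP-D3(BJ)/def2-SVP to PBE0-D3(BJ)/def2-TZVP//B3LYP-D3(BJ)/def2-SVP moves the barrier, counted from the minimum at the reactant end of the path, by 0.6 kcal/mol, which counts as about the same. The third entry in this row: in electronic energy in the gas phase, the change from B3LYP-D3(BJ)/def2-SVP to ωB97X-D/def2-TZVP//B3LYP-D3(BJ)/def2-SVP moves the barrier, counted from the minimum at the reactant end of the path, by 0.2 kcal/mol, which counts as about the same.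

Now the medium. Two solvents, each under two continuum models, make four shifts to note down. Going from the gas phase to a conductor-like polarizable continuum model of acetonitrile at B3LYP-D3(BJ)/def2-SVP, in electronic energy, raises the barrier, counted from the minimum at the reactant end of the path, by 1.8 kcal/mol. With the other model of that solvent, going from the gas phase to the SMD (solvation model based on density) continuum model of acetonitrile at B3LYP-D3(BJ)/def2-SVP, in electronic energy, raises the barrier, counted from the minimum at the reactant end of the path, by 1.8 kcal/mol. Turning to the second solvent, going from the gas phase to a conductor-like polarizable continuum model of toluene at B3LYP-D3(BJ)/def2-SVP, in electronic energy, moves the barrier, counted from the minimum at the reactant end of the path, by 0.9 kcal/mol, which counts as about the same. With its other model, going from the gas phase to the SMD (solvation model based on density) continuum model of toluene at B3LYP-D3(BJ)/def2-SVP, in electronic energy, raises the barrier, counted from the minimum at the reactant end of the path, by 1.4 kcal/mol.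

That leaves the question of where the step leads, with the ring closed and the charges gone from the drawing.

The step has a -33.7 kcal/mol reaction energy in electronic energy between the minima at the two ends of the path at B3LYP-D3(BJ)/def2-SVP in the gas phase.

The closure shows a -42.0 kcal/mol reaction energy in electronic energy between the minima at the two ends of the path at ωB97M-V/def2-TZVP//B3LYP-D3(BJ)/def2-SVP in the gas phase.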